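The bonds to look at stand in `CC(=O)[C:8](=[O:1])[CH2:4][SiH:7](C)C>>CC(=O)[C:8]([O:1][SiH:7](C)C)=[CH2:4]`. Si7-O1 forms. Si7-C4 breaks. As drawn, from left to right, this step is a 1,3-shift of a silyl group from carbon to oxygen. I read the starting material the way I read any substrate, group by group. It is a diketone: two carbonyl groups stand on neighbouring carbons, and the one that reacts is made up of C8 and O1. C8 carries O1 as its carbonyl oxygen, an acetyl group on one side and the methylene carbon C4 on the other. C4 has two hydrogens and is bonded to Si7, so the silicon stands one carbon away from the carbonyl carbon C8. Si7 carries one hydrogen and two methyl groups, and those three stay on it from start to finish. The acetyl group comes through the step unchanged as drawn, with its carbonyl group and its methyl group intact, and its carbonyl carbon is bonded directly to C8.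

On the right side of the arrow, Si7 is attached to O1, and O1 is attached to C8. C8 has a double bond to C4, and C4 is a terminal methylene carrying its two hydrogens and nothing else. The product is a silyl enol ether whose enol carbon C8 still carries the acetyl group.

Two bonds change their order in the same step. C4-C8 rises to a double bond, and C8-O1 drops to a single bond. The bond changes therefore all lie among four atoms: Si7, C4, C8 and O1. Si7 has four neighbours on both sides: on the left C4, a hydrogen and two methyl carbons; on the right O1, a hydrogen and two methyl carbons. C8 has three neighbours on both sides: O1, C4 and the acetyl carbon. O1 goes from one neighbour, C8, to two, C8 and Si7. The chain of four carbons, from the acetyl methyl through C8 to C4, stays in one piece. Both molecules are drawn neutral, and the step turns one molecule into an isomer of itself, with no partner involved.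

A bond's progress is the share made of its change in Wiberg bond order from end to end of the path; the energies, electronic, in the gas phase, at B3LYP-D3(BJ)/def2-SVP, count from the minimum at the reactant end of the path. 36.6 kcal/mol is the barrier, -10.0 kcal/mol the reaction energy. At the saddle point Si7-O1 measures 2.01 Å (bond order 0.39) and Si7-C4 measures 2.30 Å (bond order 0.36). The 136 steps of its class, computed alike, have a median of 54% for how far the two forming and breaking bonds have come at the saddle point, and eight of ten lie between 52% and 55%; here it is 53% on the mean: this step lies at the lower edge of that span, within a point of its end. Halved at the median of their reaction energies, -7.9 kcal/mol, these steps show a median of 53% at the saddle points of the more downhill half and of 54% in the other half: within a point of each other: in this class the two halves do not part; this step is of the more downhill half. Its class beside two others computed alike, in the order of their median reaction energies; each gives that median and the median of how far the bonds have come at the saddle points: an uncatalysed four-centre hydrosilylation of a carbonyl group, 44 steps: -36.5 kcal/mol, 42%; a 1,3-dipolar cycloaddition of a nitrone to a thiocarbonyl group, 32 steps: -15.2 kcal/mol, 34%; this step's class, 136 steps: -7.9 kcal/mol, 54%. In this step's class the bonds have come within 2 points of the class's median in eight of ten or more of the steps: so much to allow for on a next step of the class.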